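The question is how far the barrier of this step differs from level to level when the saddle point and the minima on both sides stay as optimised at a single level.

The step is `Fc1c(F)c(F)c([N:6]=[N+:7]=[N-:1])c(F)c1F.C=CC(=O)[CH:5]=[CH2:2]>>C=CC(=O)[C@@H:5]1[N:1]=[N:7][N:6](c2c(F)c(F)c(F)c(F)c2F)[CH2:2]1`. On the left, N6 of the azide group carries the pentafluorophenyl ring, N7 stands in the middle of the chain with a formal positive charge, and N1 is the terminal nitrogen with a formal negative charge. In the other molecule, C5 is the alkene carbon bonded directly to the carbonyl carbon, and C2 is the methylene end of that double bond. Beyond the carbonyl group stands a second vinyl group, drawn alike on both sides. The step drawn here, read from left to right, is a 1,3-dipolar cycloaddition of an azide to an alkene. Reading the labels across the arrow, N6-C2 forms and N1-C5 forms, so two bonds form and the product holds a ring of five atoms: C5, N1, N7, N6 and C2. C2-C5 drops to a single bond, and so does N6-N7.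

The saddle point was located at B3LYP-D3(BJ)/def2-SVP. In it the reacting atoms form a ring of five atoms, and the carbonyl group on C5 is s-cis, its oxygen on the same side of its bond to C5 as the double bond C2-C5. The minima on both sides were optimised at that level too, and every other level is a single point on those geometries.

What does going from the geometry's own level to each of the others do to the barrier? What does the barrier come to at each level? And what becomes of the reaction energy? Energies are given in electronic energy at B3LYP-D3(BJ)/def2-SVP in the gas phase and a barrier is counted from the separated molecules, unless something else is named.

The shifts come first, and the levels that share the functional name of the geometry's own level open the series. At B3LYP-D3(BJ)/def2-SVP, in electronic energy, the D3(BJ) dispersion term lowers the barrier, counted from the separated molecules, by 7.0 kcal/mol. With another basis set as well, in electronic energy in the gas phase, the change from B3LYP-D3(BJ)/def2-SVP to B3LYP/6-31G(d)//B3LYP-D3(BJ)/def2-SVP raises the barrier, counted from the separated molecules, by 5.7 kcal/mol. Next comes another functional, with the basis set of the geometry's own level kept: in electronic energy in the gas phase, the change from B3LYP-D3(BJ)/def2-SVP to ωB97X-D/def2-SVP//B3LYP-D3(BJ)/def2-SVP raises the barrier, counted from the separated molecules, by 4.1 kcal/mol. For the remaining level, which differs in both functional and basis set, in electronic energy in the gas phase, the change from B3LYP-D3(BJ)/def2-SVP to ωB97M-V/def2-TZVP//B3LYP-D3(BJ)/def2-SVP raises the barrier, counted from the separated molecules, by 5.6 kcal/mol.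

Now the barriers themselves, in the same order of levels. The series opens with a 7.8 kcal/mol barrier in electronic energy above the separated molecules at B3LYP-D3(BJ)/def2-SVP in the gas phase. Beside it stands a 14.8 kcal/mol barrier in electronic energy above the separated molecules at B3LYP/def2-SVP//B3LYP-D3(BJ)/def2-SVP in the gas phase. The next level has a 13.5 kcal/mol barrier in electronic energy above the separated molecules at B3LYP/6-31G(d)//B3LYP-D3(BJ)/def2-SVP in the gas phase. Then comes an 11.9 kcal/mol barrier in electronic energy above the separated molecules at ωB97X-D/def2-SVP//B3LYP-D3(BJ)/def2-SVP in the gas phase. The calculation closes the series with a 13.4 kcal/mol barrier in electronic energy above the separated molecules at ωB97M-V/def2-TZVP//B3LYP-D3(BJ)/def2-SVP in the gas phase.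

The reaction energies run through the levels in the same way. The geometry's own level has a -26.8 kcal/mol reaction energy in electronic energy between the separate, relaxed molecules of the two sides at B3LYP-D3(BJ)/def2-SVP in the gas phase. Beside it stands a -20.5 kcal/mol reaction energy in electronic energy between the separate, relaxed molecules of the two sides at B3LYP/def2-SVP//B3LYP-D3(BJ)/def2-SVP in the gas phase. The next level has a -22.2 kcal/mol reaction energy in electronic energy between the separate, relaxed molecules of the two sides at B3LYP/6-31G(d)//B3LYP-D3(BJ)/def2-SVP in the gas phase. Then comes a -33.7 kcal/mol reaction energy in electronic energy between the separate, relaxed molecules of the two sides at ωB97X-D/def2-SVP//B3LYP-D3(BJ)/def2-SVP in the gas phase. The series ends with a -29.8 kcal/mol reaction energy in electronic energy between the separate, relaxed molecules of the two sides at ωB97M-V/def2-TZVP//B3LYP-D3(BJ)/def2-SVP in the gas phase.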